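On the reacting atoms of `FC(F)(F)c1cccc([C@@H:5]2[CH:3]=[C:8](C(F)(F)F)[O:2]2)c1>>FC(F)(F)c1cccc(/[CH:5]=[CH:3]/[C:8](C(F)(F)F)=[O:2])c1` stand a trifluoromethyl group, at C8, and an aryl group, at C5: a phenyl ring that carries a further trifluoromethyl group meta to its link with C5. As drawn, from left to right, this step is a four-electron ring opening of a 2H-oxete.

What does the reactant look like? It is a four-membered ring of one oxygen and three carbons. In it O2 is singly bonded to both C5 and C8, and C3 and C8 share a double bond. C5 is the saturated ring carbon, with one hydrogen beside the aryl group, and it is a stereocentre as drawn. C3 bears one hydrogen, and C8 bears none.

And the product? It is an open-chain ketone built on the chain C5, C3, C8, with the aryl group at the C5 end and the trifluoromethyl group on the carbonyl carbon C8. Its carbon-carbon double bond is drawn trans, and C5 is no stereocentre here. Both molecules are neutral, and they are isomers.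

Which bonds change? O2-C5 breaks, and the ring opens. O2-C8 rises to a double bond, C3-C5 rises to a double bond, and C8-C3 drops to a single bond.

Every barrier here is an electronic energy at B3LYP-D3(BJ)/def2-SVP; a solvent model enters by single points alone, on the geometries optimised in the gas phase; barriers are heights above the reactant at its lowest located minimum. For this step the calculation gives a barrier of 16.4 kcal/mol in the gas phase and of 15.2 kcal/mol in a conductor-like polarizable continuum model of toluene: a change of -1.2 kcal/mol. Across the 318 steps counted in this class, the barrier shifts by a median of -0.9 kcal/mol, in eight of ten steps by -1.3 kcal/mol to -0.4 kcal/mol; this step belongs to those counted and lies within that span. If a further step of this class is in question, the barrier in the gas phase less 0.9 kcal/mol serves as the estimate of the one in the conductor-like model of toluene, the margin being 0.5 kcal/mol (so far does the span reach from its median); no error of a continuum model is in that margin, only the spread of the shift; the margin of this class is larger than half of its median shift (0.5 kcal/mol against 0.9 kcal/mol): in eight of ten counted steps the barrier shifts the same way, by -1.3 kcal/mol at one end and -0.4 kcal/mol at the other. Worked through for this step, 16.4 kcal/mol less 0.9 kcal/mol equals 15.5 kcal/mol; in the conductor-like model of toluene the calculation finds 15.2 kcal/mol, so that 0.3 kcal/mol lies between the two, inside the margin; with nothing taken off the gap would be 1.2 kcal/mol.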